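In `c1ccc([C:9]#[N+:2][CH2-:5])cc1.N#CC[C:4]#[CH:1]>>N#CC[C:4]1=[CH:1][CH2:5][N:2]=[C:9]1c1ccccc1`, the new bonds are C9-C4 and C5-C1, and no pair of bonded atoms is parted. The step drawn here, read from left to right, is a 1,3-dipolar cycloaddition of a nitrile ylide to an alkyne. The left side holds two molecules. One is the nitrile ylide: a phenyl group on C9, C9 triple-bonded to N2, and N2 single-bonded to the methylene carbon C5. As drawn, N2 bears a formal plus charge and C5 a formal minus charge. The other molecule is an alkyne with a terminal carbon C1, which carries one hydrogen, and an inner carbon C4, which carries a cyanomethyl group, a methylene carbon joined to a cyano group. The right side holds one neutral molecule with a five-membered ring of C4, C1, C5, N2 and C9. The new bond C9-C4 joins the carbon bearing the phenyl group to the carbon bearing the cyanomethyl group. The new bond C5-C1 joins the methylene carbon of the ylide to the terminal carbon of the alkyne. C4-C1, a triple bond in the alkyne, is a double bond in the ring. N2 is double-bonded to C9 in the ring, where the ylide has a triple bond between these two atoms.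

All energies are electronic energies in the gas phase; a reaction energy is the difference between the separate, relaxed molecules of the two sides; one set of geometries, optimised at B3LYP-D3(BJ)/def2-SVP, serves both levels. The reaction energy of this step is -94.7 kcal/mol at B3LYP-D3(BJ)/def2-SVP, -98.0 kcal/mol at ωB97M-V/def2-TZVP; the shift is -3.3 kcal/mol. For this class (296 counted steps), shifts run from -4.5 kcal/mol to -2.2 kcal/mol in eight cases of ten, with a median of -2.9 kcal/mol; among those counted, this step lies inside that span. With a further step of this class in hand, take 2.9 kcal/mol off the value at B3LYP-D3(BJ)/def2-SVP, and the result estimates that step's reaction energy at ωB97M-V/def2-TZVP, give or take 1.6 kcal/mol, that span's farthest reach from its median; what the margin covers is the shift's spread among the counted steps, not the error of either level. Worked on this step, -94.7 kcal/mol less 2.9 kcal/mol makes -97.6 kcal/mol, where ωB97M-V/def2-TZVP gives -98.0 kcal/mol, 0.4 kcal/mol away, inside the margin.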